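On seeing `C=CC[N:1]=[N+:5]=[N-:7].COC(OC)[C:6]#[CH:4]>>C=CC[n:1]1[n:5][n:7][cH:4][c:6]1C(OC)OC` the forecaster thought of two unactivated molecules. You can follow that thought from the drawing alone, so let us do it together. As drawn, from left to right, this step is a 1,3-dipolar cycloaddition of an azide to an alkyne. Partner A is `C=CC[N:1]=[N+:5]=[N-:7]`, which bears N1, N5 and N7, and partner B is `[CH:4]#[C:6]C(OC)OC`, which bears C4 and C6. Now look at what hangs where. N1 carries the allyl group, C6 carries the dimethoxymethyl group, and C4 carries a hydrogen. Two bonds form, N1-C6 and N7-C4. The product holds a five-membered ring of three nitrogens and two carbons.

How high should the barrier be? The forecaster reasoned that the allyl group would do little electronically. It reasoned that the dimethoxymethyl group would withdraw electrons only mildly and offer no conjugation. The forecaster concluded that partner B should react as an unactivated alkyne. The barrier guess would rest on that reading.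

And the two forming bonds? The forecaster expected both contacts to be still long at the transition state. It reasoned that the dimethoxymethyl group beside C6 should stretch the N1-C6 contact, so N7-C4 should be the shorter of the two. What would the transition state look like? The forecaster reasoned that forming the triazole ring should be strongly exothermic, so the transition state should be early.

Now go through the calculation item by item, and start with the distances. The optimised structure has an N1-C6 distance of 2.16 Å at the transition state. The forecast of 2.30 Å for N1-C6 turned out 0.14 Å too long, which counts as a hit. At the other contact, the calculation places an N7-C4 distance of 2.20 Å. The forecast of 2.20 Å for N7-C4 turned out exactly right, which counts as a hit. Put the two side by side: N1-C6 at the transition state, 2.16 Å, is shorter than N7-C4, 2.20 Å. Where do these contacts end up? The path closes with an N1-C6 distance of 1.36 Å at the product end of the path and an N7-C4 distance of 1.36 Å.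

Distance is one gauge, and bond order is another. The charges are IAO charges and the bond orders are of Wiberg's kind, in the IAO basis, at B3LYP-D3(BJ)/def2-SVP. For the forming bonds, you find N1-C6 with a bond order of 0.27 at the transition state and N7-C4 with a bond order of 0.29. Inside the partners, the calculation has N5-N7 with a bond order of 2.12 and C6-C4 with a bond order of 2.55. Set against the whole path, the two forming bonds have made 21% of their change in bond order on average. The blind forecast that the transition state would be early holds: this is an early transition state. How do the two new bonds stand relative to each other? At the transition state, N1-C6 and N7-C4 are about equally far along. The path runs in one stage, and along the path N7-C4 and N1-C6 change together.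

What happens on the atoms that meet? For the azide ends, the path has a charge of -0.28 e on N1 at the reactant end of the path, then a charge of -0.19 e on N1 at the transition state. The same two points give a charge of -0.21 e on N7 at the reactant end of the path, then a charge of -0.17 e on N7 at the transition state.

Now the energies. The level is ωB97M-V/def2-TZVP//B3LYP-D3(BJ)/def2-SVP in the gas phase, the energies are given in electronic energy and a barrier is counted from the separated molecules, unless something else is named. What does it cost to bend each partner into shape? The electronic distortion energy of partner A at B3LYP-D3(BJ)/def2-SVP in the gas phase, 17.4 kcal/mol, is larger than that of partner B, 7.5 kcal/mol. Against that bill stands an electronic interaction energy of -17.3 kcal/mol between the two distorted partners at the transition state at B3LYP-D3(BJ)/def2-SVP in the gas phase. Which orbital pair lies closer? The gap from the HOMO of partner A to the LUMO of partner B at B3LYP-D3(BJ)/def2-SVP, 7.8 eV, is larger than the gap from the HOMO of partner B to the LUMO of partner A at B3LYP-D3(BJ)/def2-SVP, 6.6 eV. For the step as a whole, the calculation arrives at a reaction energy of -80.2 kcal/mol at ωB97M-V/def2-TZVP//B3LYP-D3(BJ)/def2-SVP in the gas phase, in electronic energy, between the separate, relaxed molecules of the two sides.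

That leaves the climb, and you get two values for it. The one to read beside the geometry is a 7.7 kcal/mol barrier at B3LYP-D3(BJ)/def2-SVP in the gas phase, in electronic energy, above the separated molecules. The second value is a 14.8 kcal/mol barrier at ωB97M-V/def2-TZVP//B3LYP-D3(BJ)/def2-SVP in the gas phase, in electronic energy, above the separated molecules. The blind forecast of 25.0 kcal/mol for the barrier in electronic energy above the separated molecules at ωB97M-V/def2-TZVP//B3LYP-D3(BJ)/def2-SVP in the gas phase turned out 10.2 kcal/mol too high.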